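How high is the barrier of the step `COC(=O)[C:9](C)=[N+:8]=[N-:3].CC(C)C[C:4]#[CH:6]>>COC(=O)[C@@:9]1(C)[N:8]=[N:3][C:4](CC(C)C)=[CH:6]1`, and which of its several values belongs to which kind of energy, level and medium?

C9 carries the ester group and a methyl group, and it is bonded to N8 of the diazo unit, with N3 at the far end. C6 is the alkyne carbon that bears hydrogen, and C4 bears the isobutyl chain. C9-C6 and N3-C4 form and close a ring of five atoms. C9-N8 drops to a single bond, and C6-C4 drops to a double bond. As drawn, from left to right, this step is a 1,3-dipolar cycloaddition of a diazo compound to an alkyne.

The forecaster reasoned that an alkyne with only an alkyl substituent would be a weakly activated partner. It judged that the two substituents on C9 and the loss of linearity at both alkyne carbons would impose the barrier of the step. From the structures one would expect a clearly downhill step. The forecaster expected the drive to come from exchanging two pi bonds for two sigma bonds and from losing the high-energy diazo unit. It reasoned that the energy released should stay short of a pyrazole's since the product would keep a saturated ring carbon.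

The first number to settle is the barrier in bare electronic energy. Here the level is ωB97M-V/def2-TZVP//B3LYP-D3(BJ)/def2-SVP in the gas phase, energies are told in electronic energy and a barrier is measured from the separated molecules, save where something else is named. The calculation finds a barrier of 17.3 kcal/mol above the separated molecules, in electronic energy at ωB97M-V/def2-TZVP//B3LYP-D3(BJ)/def2-SVP in the gas phase. The blind forecast of 17.0 kcal/mol for the barrier in electronic energy above the separated molecules at ωB97M-V/def2-TZVP//B3LYP-D3(BJ)/def2-SVP in the gas phase proved 0.3 kcal/mol too low, which counts as a hit.

Now the kind of energy, beginning from that bare electronic value. Zero-point energy is the vibrational energy that a molecule keeps even in its lowest vibrational state. With that term the step has a barrier of 18.2 kcal/mol above the separated molecules, in electronic energy with zero-point energy at ωB97M-V/def2-TZVP//B3LYP-D3(BJ)/def2-SVP in the gas phase. Enthalpy brings a barrier of 17.7 kcal/mol above the separated molecules, in enthalpy at ωB97M-V/def2-TZVP//B3LYP-D3(BJ)/def2-SVP in the gas phase. Free energy is the next kind, with a barrier of 31.1 kcal/mol above the separated molecules, in free energy (harmonic, 1 atm) at ωB97M-V/def2-TZVP//B3LYP-D3(BJ)/def2-SVP in the gas phase. The treatment of low modes gives a barrier of 32.1 kcal/mol above the separated molecules, in free energy (low modes after Grimme, 1 atm) at ωB97M-V/def2-TZVP//B3LYP-D3(BJ)/def2-SVP in the gas phase. The standard state comes next, with a barrier of 29.2 kcal/mol above the separated molecules, in free energy (harmonic, 1 M) at ωB97M-V/def2-TZVP//B3LYP-D3(BJ)/def2-SVP in the gas phase. Both changes at once give a barrier of 30.2 kcal/mol above the separated molecules, in free energy (low modes after Grimme, 1 M) at ωB97M-V/def2-TZVP//B3LYP-D3(BJ)/def2-SVP in the gas phase.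

The same geometries can then carry other levels. Level after level on the same structures (the saddle point and the minima on both sides, from B3LYP-D3(BJ)/def2-SVP), the barrier in electronic energy above the separated molecules in the gas phase reads 13.3 kcal/mol at B3LYP-D3(BJ)/def2-SVP, 12.1 kcal/mol at B3LYP-D3(BJ)/6-31G(d), 19.8 kcal/mol at M06-2X/def2-TZVP, 20.2 kcal/mol at ωB97X-D/def2-TZVP and 17.3 kcal/mol at ωB97M-V/def2-TZVP. Taken against the level of the geometries, in electronic energy in the gas phase, the change from B3LYP-D3(BJ)/def2-SVP to B3LYP-D3(BJ)/6-31G(d)//B3LYP-D3(BJ)/def2-SVP lowers the barrier, counted from the separated molecules, by 1.2 kcal/mol. In the same comparison, in electronic energy in the gas phase, the change from B3LYP-D3(BJ)/def2-SVP to M06-2X/def2-TZVP//B3LYP-D3(BJ)/def2-SVP raises the barrier, counted from the separated molecules, by 6.5 kcal/mol. Next, in electronic energy in the gas phase, the change from B3LYP-D3(BJ)/def2-SVP to ωB97X-D/def2-TZVP//B3LYP-D3(BJ)/def2-SVP raises the barrier, counted from the separated molecules, by 6.9 kcal/mol.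

Continuum models of the medium come last. Here going from the gas phase to a conductor-like polarizable continuum model of toluene at B3LYP-D3(BJ)/def2-SVP, in electronic energy, raises the barrier, counted from the separated molecules, by 1.1 kcal/mol. With the other model for that solvent, going from the gas phase to the SMD (solvation model based on density) continuum model of toluene at B3LYP-D3(BJ)/def2-SVP, in electronic energy, moves the barrier, counted from the separated molecules, by 0.5 kcal/mol: the two values count as about the same. In the second solvent, going from the gas phase to a conductor-like polarizable continuum model of acetonitrile at B3LYP-D3(BJ)/def2-SVP, in electronic energy, raises the barrier, counted from the separated molecules, by 2.0 kcal/mol. There, too, a second model applies: going from the gas phase to the SMD (solvation model based on density) continuum model of acetonitrile at B3LYP-D3(BJ)/def2-SVP, in electronic energy, raises the barrier, counted from the separated molecules, by 1.1 kcal/mol.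

The step leads on to its product. The path has a -39.3 kcal/mol reaction energy between the minima at the two ends of the path, in electronic energy at B3LYP-D3(BJ)/def2-SVP in the gas phase. The step has a -44.4 kcal/mol reaction energy between the minima at the two ends of the path, in electronic energy at ωB97M-V/def2-TZVP//B3LYP-D3(BJ)/def2-SVP in the gas phase. The two sides show a -50.2 kcal/mol reaction energy between the separate, relaxed molecules of the two sides, in electronic energy at ωB97M-V/def2-TZVP//B3LYP-D3(BJ)/def2-SVP in the gas phase. The blind forecast of -33.0 kcal/mol for the reaction energy in electronic energy between the separate, relaxed molecules of the two sides at ωB97M-V/def2-TZVP//B3LYP-D3(BJ)/def2-SVP in the gas phase proved 17.2 kcal/mol too high.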